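The forecaster saw the two drawn reactants, the drawn product, the bonds that change, and the level and medium of the calculation; it saw no energy, no length and no bond order. The reaction is `[CH2:8]=[NH+:4][CH2-:7].[NH2+]=[CH:5][NH-:3]>>N[CH:5]1[NH:3][CH2:7][NH:4][CH2:8]1`. As to the names used from here on, partner A is `[CH2:8]=[NH+:4][CH2-:7]`, which bears N4, C7 and C8, and partner B is `[NH-:3][CH:5]=[NH2+]`, which bears N3 and C5. Read off the drawing, partner A is a chain of three heavy atoms, C8, N4 and C7, with a formal positive charge on N4 and a formal negative charge on C7. Partner B offers two reacting atoms, C5 and N3, with a formal negative charge on N3 and a formal positive charge on the other nitrogen, which is bonded to C5. In the product a saturated ring of five atoms has closed, and that other nitrogen has become an amino group outside the ring on C5. Two new bonds are needed for this: C5-C8 forms and C7-N3 forms.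

The forecaster reasoned that the end carbons of partner A share the negative charge and should act as nucleophiles. It thought that C5 should be electrophilic because the positive nitrogen stands next to it, and that N3 should be a strong nucleophile. From this pairing the forecaster expected C8 to attack C5, and it expected N3 to close onto C7 only afterwards. The carbon-carbon distance at the saddle point was therefore expected to be the shorter of the two, and the carbon-nitrogen contact was expected to be still long. On the energy, the forecaster mistook the reactants for two charged partners with no stabilising substituents, though both are neutral overall and partner B is resonance-stabilised formamidine drawn in a charge-separated form; from that premise it argued that they should react with a large release of energy, and that the barrier above the complex should be small. It reasoned further that electrostatic attraction within the complex would keep this barrier from vanishing. A small barrier on such a path should, in the forecaster's view, go with an early transition state.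

The geometry of the saddle point comes before any energy. The calculation locates a saddle point with a single imaginary frequency of 395i cm-1, and the path runs in one stage. For the carbon-carbon contact the calculation gives C5-C8 measuring 2.25 Å at the transition state. On this length: the forecast of 2.25 Å for C5-C8 is exactly the calculated value and counts as a hit. For the carbon-nitrogen contact the calculation gives C7-N3 measuring 2.35 Å. On this length: the forecast of 2.70 Å for C7-N3 is 0.35 Å longer than the calculated value. For scale, the calculation gives C5-C8 measuring 1.54 Å at the product end of the path and C7-N3 measuring 1.49 Å.

The next question is how far the bonding itself has changed at these distances. A convention is needed for that: by bond order is meant the Wiberg bond order in the IAO basis, by charge the IAO charge, at B3LYP-D3(BJ)/def2-SVP. According to the calculation, the bond order of C7-N3 at the transition state, 0.27, is smaller than that of C5-C8, 0.34. Set against the whole change of each bond, C5-C8 stands at 36% of its change in bond order at the transition state, and C7-N3 stands at 28% of its change in bond order. For the pair, the calculation finds that the two forming bonds have made 32% of their change in bond order on average. On the position of the saddle point along the path: the blind forecast that the transition state would be early holds: this is an early transition state.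

How charge moves between the partners is a separate question. The calculation finds that partner A has given up 0.15 e of charge at the transition state. Among the frontier orbitals, the gap from the HOMO of partner A to the LUMO of partner B at B3LYP-D3(BJ)/def2-SVP, 5.4 eV, is smaller than the gap from the HOMO of partner B to the LUMO of partner A at B3LYP-D3(BJ)/def2-SVP, 6.5 eV.

The energies remain, and they too need a convention: unless something else is named, an energy here is an electronic energy at ωB97M-V/def2-TZVP on geometries from B3LYP-D3(BJ)/def2-SVP in the gas phase, and a barrier is counted from the complex of the two partners. For the whole step from minimum to minimum the calculation gives a reaction energy in electronic energy between the minima at the two ends of the path at ωB97M-V/def2-TZVP//B3LYP-D3(BJ)/def2-SVP in the gas phase that comes to -49.1 kcal/mol. For the height of the saddle point, two other functionals can be asked on the same geometries. One of them gives a barrier in electronic energy above the complex of the two partners at B3LYP-D3(BJ)/def2-SVP in the gas phase that comes to 12.9 kcal/mol. The other gives a barrier in electronic energy above the complex of the two partners at M06-2X/def2-TZVP//B3LYP-D3(BJ)/def2-SVP in the gas phase that comes to 10.7 kcal/mol. The reference calculation gives a barrier in electronic energy above the complex of the two partners at ωB97M-V/def2-TZVP//B3LYP-D3(BJ)/def2-SVP in the gas phase that comes to 11.5 kcal/mol. On the barrier: the blind forecast of 9.0 kcal/mol for the barrier in electronic energy above the complex of the two partners at ωB97M-V/def2-TZVP//B3LYP-D3(BJ)/def2-SVP in the gas phase lies 2.5 kcal/mol under the calculated value.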